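Question: how does the carbonyl group of `CC(=O)O` add to the double bond of `C=CC` to give `CC1CC(C)(O)O1`, what does the transition state look like, and how high is the barrier?

Begin with the groups on the reacting atoms, as labelled in `C[C:5](O)=[O:7].C[CH:4]=[CH2:1]>>C[C:5]1(O)[O:7][CH:4](C)[CH2:1]1`. C5 is the carbonyl carbon of the acid and carries a methyl group, a hydroxyl group and the doubly bonded O7. C1 is the unsubstituted methylene end of the alkene. C4 is the other alkene carbon and carries a methyl group and one hydrogen. In the product C5, O7, C4 and C1 make up a four-membered ring, so two new bonds are needed. C5-C1 forms and O7-C4 forms. C4-C1 drops to a single bond, and C5-O7 drops to a single bond. All four reacting atoms sit in one ring of four at the transition state.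

What would one expect from the structures alone? The forecaster reasoned that a four-centre joining of two double bonds is electronically poor, so that the two new bonds should be unequally developed and the climb costly. The forecaster judged C5 to be the electrophilic site of the acid, and it reasoned that the neighbouring hydroxyl group would blunt this and add to the cost. The forecaster thought C1 the more nucleophilic alkene carbon, since bonding there should place positive charge on C4 beside its methyl group. The carbon-carbon bond was therefore expected to be the shorter and more developed of the two, and the carbon-oxygen bond was expected to remain the longer and weaker one.

Now the geometry of the saddle point. The calculation gives C5-C1 at 1.95 Å and O7-C4 at 2.02 Å at the transition state. For the carbon-carbon distance, the forecast of 2.05 Å for C5-C1 came out 0.10 Å too long, which counts as a hit. For the carbon-oxygen distance, the forecast of 2.25 Å for O7-C4 came out 0.23 Å too long.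

How far has each bond changed? A word on definitions: the bond orders are of Wiberg's kind, in the IAO basis and the charges are IAO charges, at B3LYP-D3(BJ)/def2-SVP on the data set's geometries. The calculation finds that C5-C1 stands at 47% of its change in bond order at the transition state, and that O7-C4 stands at 32% of its change in bond order. On the comparison of the two new bonds: the blind forecast that C5-C1 would be further along than O7-C4 at the transition state has the numbers leaning in its favour: they put C5-C1 ahead, though not by enough on every measure for a firm call. The two former double bonds appear in the calculation with a C4-C1 bond order of 1.25 at the transition state and a C5-O7 bond order of 1.20. Is charge separated over the four atoms? On the alkene side the calculation gives C1 with a charge of -0.43 e and C4 with a charge of 0.13 e; on the carbonyl side it gives C5 with a charge of 0.54 e and O7 with a charge of -0.64 e. Averaged over the new bonds, the two forming bonds have made 40% of their change in bond order on average. On where this places the transition state between the two sides: the saddle point is early.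

Only now the energies. As a convention, what follows is electronic energy at B3LYP-D3/TZVP in the gas phase wherever nothing else is named, with each barrier counted from the separate reactants, each as the data set optimised it on its own. The energies are the RGD1 data set's own, at B3LYP-D3/TZVP; the set assigned the saddle point to this reaction with a trained classifier and reports no path followed from it at a DFT level; bond orders and charges are ours, at B3LYP-D3(BJ)/def2-SVP on the data set's geometries. The calculation gives a 52.7 kcal/mol barrier in electronic energy at B3LYP-D3/TZVP in the gas phase (above the separate reactants, each as the data set optimised it on its own). Held against that value, the blind forecast of 47.0 kcal/mol for the barrier in electronic energy at B3LYP-D3/TZVP in the gas phase (above the separate reactants, each as the data set optimised it on its own) came out 5.7 kcal/mol too low. Comparing the two sides, the calculation gives a reaction energy of 5.7 kcal/mol in electronic energy at B3LYP-D3/TZVP in the gas phase (between the molecules of the two sides, each as the data set optimised it on its own). For the opening of the ring back to acid and alkene the calculation gives a reverse barrier of 47.0 kcal/mol in electronic energy at B3LYP-D3/TZVP in the gas phase (above the product as the data set optimised it on its own).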